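In `CCO[C@@H:2]([CH:9]=[CH2:3])[O:8][C:5]#[N:1]>>CCO/[CH:2]=[CH:9]/[CH2:3][N:1]=[C:5]=[O:8]`, the reacting carbon C2 is a stereocentre that carries four different groups: one hydrogen, an ethoxy group, the oxygen O8 and the alkene carbon C9. As drawn, from left to right, this step is a [3,3]-sigmatropic rearrangement of an allylic cyanate or thiocyanate to an isocyanate or isothiocyanate. The reactant `[CH2:3]=[CH:9][C@@H:2]([O:8][C:5]#[N:1])OCC` has O8 as the link between C2 and C5. C5 is the carbon of a cyano group, bonded to O8 and to N1 alone, and a triple bond joins it to N1, which bears no other group. On the other side of C2, the carbon C9 bears one hydrogen and is doubly bonded to C3, a terminal methylene carbon with two hydrogens. The atoms that take part therefore make a chain, N1, C5, O8, C2, C9, C3, and the two ends of that chain, N1 and C3, share no bond in the reactant. The ethoxy group and the hydrogen on C2 stay attached to C2 on both sides of the arrow.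

Between the two ends of the chain, N1-C3 forms. In the middle of the chain, O8-C2 breaks. Four other bonds change their order in the same step: C5-O8 rises to a double bond, C2-C9 rises to a double bond, N1-C5 drops to a double bond, and C9-C3 drops to a single bond. At the saddle point the reacting atoms form a ring of six atoms.

New in the product is the N1-C3 bond, which joins the methylene carbon C3 to the nitrogen of an isocyanate group, in which C5 is doubly bonded to both N1 and O8. The new alkene C2-C9 carries the ethoxy group on C2, drawn trans to C3, and C2 is no longer a stereocentre.

B3LYP-D3(BJ)/def2-SVP, gas phase, for energies, geometries and harmonic frequencies alike; in this class one molecule passes through the saddle point, and both barriers count from the reactant at its lowest located minimum. Zero-point energy is what a molecule's vibrations keep at absolute zero; a barrier takes in its change from starting point to saddle point. This reaction's barrier: 6.8 kcal/mol in electronic energy, 6.2 kcal/mol with zero-point energy; the correction is -0.6 kcal/mol. In the 168 reactions counted for this class the median correction is -0.9 kcal/mol, four in five from -1.4 kcal/mol to -0.6 kcal/mol. What to try on a further reaction of the class: take off 0.9 kcal/mol, allow a margin of 0.5 kcal/mol; at least four cases in five stayed inside that. Here: 5.9 kcal/mol with the median correction, 6.2 kcal/mol by the calculation: 0.3 kcal/mol apart, inside the margin.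

How often such an estimate holds was counted on some computed cases of the class; for further cases it may hold less often.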